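Which bonds have to be made and broken in `CC(=O)[N:1]=[S@:6](c1ccc(Cl)cc1)[CH2:5][C:7](C)=[CH2:4]>>CC(=O)[N:1]([CH2:4][C:7](C)=[CH2:5])[S:6]c1ccc(Cl)cc1`, and what sits at the atoms that react?

The bond to make is C4-N1, and the bond to break is C5-S6.

The step drawn here, read from left to right, is a [2,3] rearrangement of an allyl sulfilimine to an N-allyl sulfenamide.

Start with the reactant. S6 has three neighbours: N1 through a bond drawn double, the methylene carbon C5, and a benzene ring that carries a chlorine para to the sulfur. The sulfur is drawn with a defined configuration. N1 has one other neighbour, the carbonyl carbon of an acetyl group, and that carbon also bears a methyl group and the carbonyl oxygen. C5 is joined to C7, and C7 bears a methyl group and a double bond to C4, a methylene end. The reacting atoms run in a chain from N1 through S6, C5 and C7 to C4, and the new bond joins the two ends of that chain. Of these five atoms, N1, S6 and C7 carry no hydrogen, while C4 and C5 carry two hydrogens each.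

Now the product. N1 has three neighbours: the acetyl carbon, S6 and C4. S6 has two neighbours, N1 through a single bond and the ring carbon. C4-C7 drops to a single bond, and C7-C5 rises to a double bond. C4 is now a methylene carbon between N1 and C7, and C5 is the methylene end of the double bond.

A barrier is counted from the reactant at its lowest located minimum; nothing was optimised in a solvent model: the gas-phase geometries are kept, and the energy in such a model is computed on them as they are; the level is B3LYP-D3(BJ)/def2-SVP throughout, and the kind of energy is electronic.

This step has a barrier of 14.4 kcal/mol in a conductor-like polarizable continuum model of acetonitrile and one of 13.5 kcal/mol in the SMD (solvation model based on density) continuum model of acetonitrile: a change of -0.9 kcal/mol.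

With 43 steps of this class counted, the shift of the barrier has -0.7 kcal/mol as its median and -0.8 kcal/mol to -0.4 kcal/mol as the span of eight in ten; this step, itself counted, lies below that span.

If a further step of this class is in question, the class's rule gives that step's barrier in the SMD model of acetonitrile as the one in the conductor-like model of acetonitrile less 0.7 kcal/mol, the margin being 0.3 kcal/mol, the span's greatest distance from the median; such a margin leaves each model's own error aside.

Taking this step as the case, 14.4 kcal/mol less 0.7 kcal/mol is 13.7 kcal/mol, and the calculation in the SMD model of acetonitrile has 13.5 kcal/mol, a distance of 0.2 kcal/mol, inside the margin; had nothing been taken off, 0.9 kcal/mol would lie between the two; the margin goes by the span's longer side, so a step past the end that lies nearer the median may still be inside it. On the same geometries the more reliable ωB97M-V/def2-TZVP puts this step's gas-phase barrier 10.4 kcal/mol higher than B3LYP-D3(BJ)/def2-SVP does.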